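In the reaction as drawn, `FC(F)(F)c1cccc(/[N:4]=[CH:8]/[CH:5]=[N+:6]=[N-:9])c1>>FC(F)(F)c1cccc(-[n:4]2[n:9][n:6][cH:5][cH:8]2)c1`, the imine nitrogen N4 bears an aryl group, a phenyl ring with a trifluoromethyl group meta to N4, and the imine carbon C8 bears one hydrogen and the diazo carbon C5. As drawn, from left to right, this step is a ring closure of an alpha-diazoimine to a 1,2,3-triazole. On the left, the molecule is an open chain of five atoms in the order N4, C8, C5, N6, N9, attached through N4 to the aryl ring. The aryl ring is the only substituent other than hydrogen on this chain. N4 is joined to C8 by a double bond, C8 to C5 by a single bond, and C5, which carries one hydrogen, to N6 by a double bond. N6 and N9 make up the diazo unit: N6 carries a formal positive charge, and the terminal atom N9 carries a formal negative charge and has no substituent. On the right stands a neutral five-membered triazole ring of N4, N9, N6, C5 and C8, with no formal charge on any atom. N4-N9 is the new bond on the product side; it joins the two ends of the chain and closes the ring. No bond between two heavy atoms is gone. In a drawing of the ring with localised bonds, N4-C8 and C5-N6 drop to single bonds and C8-C5 rises to a double bond. N4 now has three neighbours, the aryl carbon, C8 and N9, and N9 has two, N4 and N6. The comparison is of electronic energies in the gas phase; reaction energies are differences between the reactant and the product, each at its lowest located minimum; both levels are run on one set of geometries, from B3LYP-D3(BJ)/def2-SVP. At B3LYP-D3(BJ)/def2-SVP this step's reaction energy is -17.1 kcal/mol; at B3LYP-D3(BJ)/def2-TZVP it is -14.6 kcal/mol; the shift is +2.5 kcal/mol. In this class, with 92 steps counted, the median shift is +2.3 kcal/mol, with eight of ten between +1.9 kcal/mol and +2.8 kcal/mol; this step, one of those counted, lies inside that span. As to a further step of the class, add 2.3 kcal/mol to the value at B3LYP-D3(BJ)/def2-SVP, and the result estimates its reaction energy at B3LYP-D3(BJ)/def2-TZVP, give or take 0.5 kcal/mol, that span's farthest reach from its median; that margin is on the change of level alone. For this step the rule yields -17.1 kcal/mol plus 2.3 kcal/mol, that is -14.8 kcal/mol; the value computed at B3LYP-D3(BJ)/def2-TZVP is -14.6 kcal/mol, a gap of 0.2 kcal/mol, inside the margin.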